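A: The bonds to settle are those of `COC(=O)C[C@:4]12O[C@H:6]([CH:9]=[CH:5]1)[C:1](C(F)(F)F)=[C:8]2C(F)(F)F>>COC(=O)C[c:4]1o[cH:6][c:1](C(F)(F)F)[c:8]1C(F)(F)F.[CH:5]#[CH:9]`: C4-C5 and C6-C9 break, and no new bond forms.

B: Then what does the reactant look like around those two bonds?

A: C4 and C6 are the bridgeheads of a bicycle, joined to each other by one oxygen atom, by the two-carbon bridge of C5 and C9, and by the two-carbon bridge of C8 and C1. Each of those carbon bridges holds a double bond.

B: Which groups stand on these atoms?

A: C4 carries the methylene that leads to the methyl ester, C6 carries one hydrogen, C5 and C9 carry one hydrogen each, and C1 and C8 each carry a trifluoromethyl group.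

B: Cut C4-C5 and C6-C9, and what is left?

A: C5 and C9 leave as acetylene, `C#C`. The oxygen stays on C4 and on C6, and with C8 and C1 these atoms make up a five-membered ring, the furan `COC(=O)Cc1occ(C(F)(F)F)c1C(F)(F)F`.

B: A furan has two double bonds in that ring, so where do they sit?

A: C4-C8 rises to a double bond and C1-C6 rises to a double bond. C8-C1 drops to a single bond, and C9-C5 rises to a triple bond.

B: And the two carbon-oxygen bonds of the bridge?

A: They stay in place, one at C4 and one at C6.

B: How high is the saddle point on the way from the bicycle to the two fragments?

A: Energies are electronic, at B3LYP-D3(BJ)/def2-SVP; the barrier is counted from the minimum at the reactant end of the path; each number in a solvent rests on single points at the gas-phase geometries and is set against the gas phase; 0.5 kcal/mol or less counts as about the same.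

A: The calculation finds a barrier of 35.0 kcal/mol in the gas phase for this step.

B: The ester group stays on C4 in every structure of this step.

A: In the conductor-like model acetonitrile lowers the barrier by 0.2 kcal/mol and toluene lowers it by 0.2 kcal/mol: both count as about the same as in the gas phase.

A: In SMD acetonitrile raises the barrier by 0.5 kcal/mol and toluene raises it by 0.9 kcal/mol: the first counts as about the same as in the gas phase.

B: C1 and C8 keep their trifluoromethyl groups in the furan as well.

A: For toluene SMD leaves the barrier 1.1 kcal/mol above the conductor-like model's, the larger of the two gaps between the models.

B: C6 keeps its hydrogen in the furan too.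

A: By charge is meant the IAO charge.

B: The labelled atoms are C1, C4, C5, C6, C8 and C9 as drawn: at them C4-C5 and C6-C9 break, C4-C8 and C1-C6 rise to a double bond, C9-C5 rises to a triple bond and C8-C1 drops to a single bond.

A: The labelled atoms bear 0.16 e more charge, whatever its sign, at the transition state than at the reactant end of the path.

A: Take 100 steps computed alike whose labelled atoms bear over 0.10 e more charge, signs aside, at the transition state: acetonitrile in the conductor-like model lowers the barrier in 62 of them, leaves it about the same in 21 and raises it in 17; this step is among the 21 with about the same barrier; in SMD acetonitrile leaves this step's barrier about the same.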